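`[N-:5]=[N+:6]=[O:1].COC[C:7](C)=[CH2:2]`

Notes for later, nitrous oxide plus an alkene. On the alkene, C7 carries a methyl group and a methoxymethyl group, and C2, its double-bond partner, is a methylene end with two hydrogens. The ether oxygen of the methoxymethyl group is not one of the reacting atoms. In the other partner, O1 is one terminus, N6 is the middle atom with the positive formal charge, and N5 is the other terminus with the negative formal charge. The step as drawn: `[N-:5]=[N+:6]=[O:1].COC[C:7](C)=[CH2:2]>>COC[C@@:7]1(C)[O:1][N:6]=[N:5][CH2:2]1`

The step drawn here, read from left to right, is a 1,3-dipolar cycloaddition of nitrous oxide to an alkene.

Reading the drawing: two bonds form, O1-C7 and N5-C2. So the oxygen terminus goes to the carbon with the two groups on it, and the nitrogen terminus goes to the methylene end. A five-membered ring results, made of O1, N6, N5, C2 and C7. C7-C2 drops to a single bond, and so does O1-N6. In the ring, C7 is bonded to O1, C2, the methyl group and the methoxymethyl group, and it is drawn as a stereocentre. C2 links C7 to N5, O1 links C7 to N6, and the two nitrogens are joined by a double bond. The product as drawn has no formal charges.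

Things to pin down from here: the place of the transition state, the height of the barrier, and the progress of the forming bonds at that point. Throughout, the setting, unless another is named: electronic energy, B3LYP-D3(BJ)/def2-SVP, the gas phase, with a barrier measured from the complex of the two partners. Also, by bond order is meant the Wiberg bond order in the IAO basis.

Where does the transition state lie? The transition state is reached at 44% of the stretch of the path in which the bonds change. The atoms to watch there are O1, C7, N5 and C2: once 44% of the stretch of the path in which the bonds change lies behind, the electronic energy at B3LYP-D3(BJ)/def2-SVP in the gas phase has come to 26.5 kcal/mol above the complex of the two partners; O1-C7 measures 2.12 Å (bond order 0.30), N5-C2 measures 2.00 Å (0.45).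

How high is the barrier? The climb comes out as a 26.5 kcal/mol barrier at B3LYP-D3(BJ)/def2-SVP in the gas phase, in electronic energy, above the complex of the two partners. Beside it stands a 30.8 kcal/mol barrier at ωB97M-V/def2-TZVP//B3LYP-D3(BJ)/def2-SVP in the gas phase, in electronic energy, above the complex of the two partners.

How far have the two forming bonds come at the transition state? The two forming bonds have made 39% of their change in bond order at the transition state, on average: by that measure (under 40% early, over 60% late) it is early; where it lies on the way, in per cent of the stretch, is another measure.

Along the path the bonds change in one stage.

Then O1-C7 and N5-C2 again: once 75% of the stretch of the path in which the bonds change lies behind, the electronic energy at B3LYP-D3(BJ)/def2-SVP in the gas phase has come to 15.2 kcal/mol above the complex of the two partners; O1-C7 measures 1.85 Å (bond order 0.61), N5-C2 measures 1.66 Å (0.84).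

From the point at 75% of that stretch the energy has 19.2 kcal/mol yet to fall to the minimum at the product end of the path. The calculation gives a reaction energy of -4.0 kcal/mol at B3LYP-D3(BJ)/def2-SVP in the gas phase, in electronic energy, between the minima at the two ends of the path.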